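`CC[C:2](C)=[N+:4]=[N-:5].O=C(C(F)(F)F)[CH:9]=[CH2:3]`

Look at the two drawn molecules before anything else. One carries a chain of carbon, nitrogen and nitrogen, and its carbon end C2 bears a methyl and an ethyl group. The other has a terminal methylene carbon, C3, joined to C9, and C9 bears the ketone carbon with its trifluoromethyl group. For the names, partner A is `CC[C:2](C)=[N+:4]=[N-:5]`, which bears C2, N4 and N5, and partner B is `[CH2:3]=[CH:9]C(=O)C(F)(F)F`, which bears C3 and C9.

Which bonds have to be made? C2-C3 forms and N5-C9 forms, and no bond breaks. The product is a ring of five atoms in which C2 has become a quaternary carbon and C9 still bears the acyl group.

What would you say from the drawing alone? The forecaster reasoned that C2 is the nucleophilic end of its chain, and that the two alkyl groups add to this. It thought that the trifluoromethyl ketone pulls electron density through conjugation mainly from C3. The carbon-carbon contact should therefore be the more advanced of the two at the saddle point, and the nitrogen-carbon contact should be noticeably longer there. For the height of the climb the forecaster argued that the electronic match would keep the enthalpic part low, that the substitution at C2 would add something, and that bringing two molecules together would cost free energy on top.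

Now to the saddle point itself, where the reacting atoms form a ring of five atoms and the ketone carbonyl group is s-cis to the reacting C3-C9 double bond. The optimised structure has 2.16 Å for C2-C3 and 2.56 Å for N5-C9 at the transition state. For the carbon-carbon contact, the forecast of 2.20 Å for C2-C3 is 0.04 Å longer than the calculated value and counts as a hit. The forecast of 2.60 Å for N5-C9 is 0.04 Å longer than the calculated value and counts as a hit.

How far has each bond come? A word on the measures: the bond orders are of Wiberg's kind, in the IAO basis and the charges are IAO charges, at B3LYP-D3(BJ)/def2-SVP. By these measures C2-C3 has made 37% of its change in bond order at the transition state, while N5-C9 has made 15% of its change in bond order. On the question of which bond is further, the blind forecast that C2-C3 would be further along than N5-C9 at the transition state holds: at the transition state, C2-C3 is further along than N5-C9. Following the path from end to end, along the path C2-C3 changes before N5-C9, and the path has a single stage.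

Which partner gives electrons? In the calculation partner A has given up 0.26 e of charge at the transition state.

How high is the climb? One convention comes with it: energies are given in free energy (low modes after Grimme, 1 atm) at ωB97M-V/def2-TZVP//B3LYP-D3(BJ)/def2-SVP in the gas phase, unless something else is named, and a barrier is counted from the separated molecules. The computed result is a barrier of 15.2 kcal/mol in free energy (low modes after Grimme, 1 atm) above the separated molecules at ωB97M-V/def2-TZVP//B3LYP-D3(BJ)/def2-SVP in the gas phase. Where does the step end? The pyrazoline ring comes with a -21.2 kcal/mol reaction energy in free energy (low modes after Grimme, 1 atm) between the separate, relaxed molecules of the two sides at ωB97M-V/def2-TZVP//B3LYP-D3(BJ)/def2-SVP in the gas phase. Turning to the height, the blind forecast of 16.0 kcal/mol for the barrier in free energy (low modes after Grimme, 1 atm) above the separated molecules at ωB97M-V/def2-TZVP//B3LYP-D3(BJ)/def2-SVP in the gas phase lies 0.8 kcal/mol over the calculated value and counts as a hit.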